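The step as drawn is `COC(OC)/[CH:4]=[CH:6]/[CH2:9][O:7][C:8](C)=[NH:5]>>COC(OC)[C@@H:4]([CH:6]=[CH2:9])[NH:5][C:8](C)=[O:7]`. Look at what sits around the reacting atoms. C4 and C6 share the carbon-carbon double bond, and C4 carries the carbon with the two methoxy groups. C9 is the methylene next to C6, and it holds O7. O7 is attached to C8, which bears a methyl group and the nitrogen N5 with its one hydrogen. In the product, N5 sits on C4, C8 has its methyl group and a carbonyl oxygen, and C6 and C9 make up a vinyl group.

So N5-C4 forms and O7-C9 breaks. Across the drawing, C8-O7 rises to a double bond, N5-C8 drops to a single bond, C9-C6 rises to a double bond and C6-C4 drops to a single bond. The step drawn here, read from left to right, is a [3,3]-sigmatropic rearrangement of an allylic imidate to an amide (the Overman type). At the saddle point the six atoms N5, C4, C6, C9, O7 and C8 form a ring, and its shape is a chair.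

How high is the pass over that ring, where does the product lie against the reactant, and how far do those numbers differ from one level to the next? The level is B3LYP-D3(BJ)/def2-SVP in the gas phase, the energies are given in electronic energy and a barrier is counted from the reactant at its lowest located minimum, unless something else is named. The saddle point and the minima on both sides were optimised at B3LYP-D3(BJ)/def2-SVP, and every other level here is a single point on those structures.

The starting figure for this rearrangement is a barrier of 33.7 kcal/mol in electronic energy above the reactant at its lowest located minimum at B3LYP-D3(BJ)/def2-SVP in the gas phase. The next single point gives a barrier of 34.1 kcal/mol in electronic energy above the reactant at its lowest located minimum at B3LYP-D3(BJ)/def2-TZVP//B3LYP-D3(BJ)/def2-SVP in the gas phase. A third level has a barrier of 37.1 kcal/mol in electronic energy above the reactant at its lowest located minimum at PBE0-D3(BJ)/def2-TZVP//B3LYP-D3(BJ)/def2-SVP in the gas phase. Then comes a barrier of 38.9 kcal/mol in electronic energy above the reactant at its lowest located minimum at ωB97X-D/6-311+G(d,p)//B3LYP-D3(BJ)/def2-SVP in the gas phase. The last level has a barrier of 39.7 kcal/mol in electronic energy above the reactant at its lowest located minimum at ωB97X-D/def2-SVP//B3LYP-D3(BJ)/def2-SVP in the gas phase.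

Now the product end of the path. The amide stands against the imidate with a reaction energy that comes to -22.7 kcal/mol in electronic energy between the reactant and the product, each at its lowest located minimum at B3LYP-D3(BJ)/def2-SVP in the gas phase. The next single point has a reaction energy that comes to -18.9 kcal/mol in electronic energy between the reactant and the product, each at its lowest located minimum at B3LYP-D3(BJ)/def2-TZVP//B3LYP-D3(BJ)/def2-SVP in the gas phase. The third level brings a reaction energy that comes to -19.3 kcal/mol in electronic energy between the reactant and the product, each at its lowest located minimum at PBE0-D3(BJ)/def2-TZVP//B3LYP-D3(BJ)/def2-SVP in the gas phase. Then comes a reaction energy that comes to -21.3 kcal/mol in electronic energy between the reactant and the product, each at its lowest located minimum at ωB97X-D/6-311+G(d,p)//B3LYP-D3(BJ)/def2-SVP in the gas phase. The final entry is a reaction energy that comes to -23.9 kcal/mol in electronic energy between the reactant and the product, each at its lowest located minimum at ωB97X-D/def2-SVP//B3LYP-D3(BJ)/def2-SVP in the gas phase.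

Back to the pass, with each level set against the one that found the structures. Going from B3LYP-D3(BJ)/def2-SVP to B3LYP-D3(BJ)/def2-TZVP//B3LYP-D3(BJ)/def2-SVP, in electronic energy in the gas phase, moves the barrier, counted from the reactant at its lowest located minimum, by 0.4 kcal/mol: the two values count as about the same. Take the next level in the same order. Going from B3LYP-D3(BJ)/def2-SVP to PBE0-D3(BJ)/def2-TZVP//B3LYP-D3(BJ)/def2-SVP, in electronic energy in the gas phase, raises the barrier, counted from the reactant at its lowest located minimum, by 3.4 kcal/mol. Then the third comparison. Going from B3LYP-D3(BJ)/def2-SVP to ωB97X-D/6-311+G(d,p)//B3LYP-D3(BJ)/def2-SVP, in electronic energy in the gas phase, raises the barrier, counted from the reactant at its lowest located minimum, by 5.2 kcal/mol. That leaves one level. Going from B3LYP-D3(BJ)/def2-SVP to ωB97X-D/def2-SVP//B3LYP-D3(BJ)/def2-SVP, in electronic energy in the gas phase, raises the barrier, counted from the reactant at its lowest located minimum, by 6.0 kcal/mol.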